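`C=CC[N:1]=[N+:7]=[N-:2].Fc1cccc([C:5]#[CH:9])c1>>C=CC[n:1]1[n:7][n:2][c:5](-c2cccc(F)c2)[cH:9]1`

`C=CC[N:1]=[N+:7]=[N-:2].c1coc([C:5]#[CH:9])n1>>C=CC[n:1]1[n:7][n:2][c:5](-c2ncco2)[cH:9]1`

Each of the two reactions drawn here, read from left to right, is a 1,3-dipolar cycloaddition of an azide to an alkyne.

Note for later: one change separates the two drawings, the group on C5. The 3-fluorophenyl member carries a benzene ring there, with fluorine meta to the ring carbon that holds the alkyne. The oxazol-2-yl member carries a five-membered ring with one oxygen and one nitrogen, joined through the carbon between those two atoms. Everything else is shared. The azide in both is allyl azide: a three-carbon chain with a terminal alkene at one end and its saturated carbon bonded to N1. N7 is the middle azide nitrogen, drawn with the positive formal charge, and N2 is the end nitrogen, drawn with the negative one. The alkene is drawn alike on both sides of the arrow. The alkyne partner is terminal: C9 bears the hydrogen and C5 bears the group. Two bonds form in both members, N1-C9 and N2-C5, and no bond is drawn as breaking. C9-C5 is a triple bond on the left of the arrow and a ring bond on the right. The changed group stands directly on an atom that gains a bond: C5, the partner of N2. Each product is a triazole, a ring of five atoms running N1, N7, N2, C5, C9. N1 keeps the allyl chain, C5 its group and C9 its hydrogen.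

All barriers here are electronic energies in the gas phase; no structure is optimised anew for either level: the geometries are those of B3LYP-D3(BJ)/def2-SVP; both members' barriers are counted from the separated molecules; two barriers that lie 1.0 kcal/mol or less apart count as too close to call. The barriers at B3LYP/def2-SVP are 20.7 kcal/mol for the 3-fluorophenyl member and 19.1 kcal/mol for the oxazol-2-yl member: the oxazol-2-yl member has the lower one, by 1.6 kcal/mol. At B3LYP-D3(BJ)/def2-SVP the barrier is 14.1 kcal/mol for the 3-fluorophenyl member and 13.0 kcal/mol for the oxazol-2-yl member; the oxazol-2-yl member's is the lower by 1.1 kcal/mol. The 3-fluorophenyl member's barrier moves by -6.6 kcal/mol from B3LYP/def2-SVP to B3LYP-D3(BJ)/def2-SVP, the oxazol-2-yl member's by -6.1 kcal/mol: the gap (the oxazol-2-yl member's barrier less the 3-fluorophenyl member's) goes from -1.6 kcal/mol to -1.1 kcal/mol and so moves by 0.5 kcal/mol. Over 420 counted pairs, made of 327 reactions of this class, the same change of level moves a barrier by 6.4 kcal/mol in the median and a pair's gap by 0.6 kcal/mol, sizes without sign; eight of ten gaps move by 1.4 kcal/mol or less; 213 of the pairs have a gap that is called at B3LYP/def2-SVP: at B3LYP-D3(BJ)/def2-SVP the order is kept in 163 of these, turned round in 7 and too close to call in 43; this pair is among those counted. Where a further pair of the class comes in, the gap at B3LYP-D3(BJ)/def2-SVP is usually found within 1.4 kcal/mol of the gap at B3LYP/def2-SVP; the barriers themselves move at least twice as far: 6.4 kcal/mol in the median against 0.6 kcal/mol; what is counted is how the change of level carries through a pair, not the error of either level. Here the gap moves by 0.5 kcal/mol and so lies within the 1.4 kcal/mol that eight of ten keep; the oxazol-2-yl member has the lower barrier at B3LYP/def2-SVP and at B3LYP-D3(BJ)/def2-SVP alike: the order holds.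

How often such an estimate holds was counted on some computed cases of the class; for further cases it may hold less often.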